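Let us start with what is drawn. The diene `[CH2:3]=[CH:4]/[CH:1]=[CH:9]\Cl` carries a chlorine on its terminal carbon C9, while C3 at the other end is a plain methylene. In the quinone `O=C1C=CC(=O)[C:8](Cl)=[CH:5]1` the reacting double bond joins C5 and C8; each of these two carbons sits next to a carbonyl group, and C8 bears a chlorine of its own. The bonds C3-C5 and C9-C8 are new bonds. Inside the diene, C4-C1 rises to a double bond, C3-C4 drops to a single bond, C1-C9 drops to a single bond, and in the quinone C5-C8 drops to a single bond. The reacting atoms form a ring of six at the saddle point, and the path is the exo one. The product `O=C1C=CC(=O)[C@@]2(Cl)[C@@H](Cl)C=CC[C@@H]12` has its two chlorines on neighbouring carbons.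

How high is the climb? The forecaster reasoned that two carbonyl groups and a chlorine should make the quinone double bond a willing partner. It thought that the chlorine on the diene would hold the reaction back a little. For the reaction energy, the forecaster argued that trading two pi bonds for two sigma bonds should release plenty of energy. It expected the two neighbouring chlorinated carbons to trim that release.

Before any energy goes on the board, we fix our convention: barriers are counted from the separated molecules; unless something else is named they are given in electronic energy, in the gas phase, at ωB97M-V/def2-TZVP//B3LYP-D3(BJ)/def2-SVP. With that fixed, the calculation finds a barrier of 23.8 kcal/mol in electronic energy above the separated molecules at ωB97M-V/def2-TZVP//B3LYP-D3(BJ)/def2-SVP in the gas phase. On the height of the saddle point, the blind forecast of 17.0 kcal/mol for the barrier in electronic energy above the separated molecules at ωB97M-V/def2-TZVP//B3LYP-D3(BJ)/def2-SVP in the gas phase came out 6.8 kcal/mol too low. The blind forecast of -30.0 kcal/mol for the reaction energy in electronic energy between the separate, relaxed molecules of the two sides at ωB97M-V/def2-TZVP//B3LYP-D3(BJ)/def2-SVP in the gas phase came out 11.8 kcal/mol too high.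

Now we walk through the kinds of energy. As a start, going from electronic energy to electronic energy with zero-point energy at B3LYP-D3(BJ)/def2-SVP in the gas phase raises the barrier, counted from the separated molecules, by 1.3 kcal/mol. Next, going from electronic energy to enthalpy at B3LYP-D3(BJ)/def2-SVP in the gas phase moves the barrier, counted from the separated molecules, by 0.7 kcal/mol, which counts as about the same. The free energy of activation is the difference in free energy between the saddle point and the starting molecules, thermal and entropic terms included. In the harmonic treatment we get a barrier of 39.2 kcal/mol in free energy (harmonic, 1 atm) above the separated molecules at ωB97M-V/def2-TZVP//B3LYP-D3(BJ)/def2-SVP in the gas phase. With the low modes handled separately, the same saddle point shows a barrier of 39.7 kcal/mol in free energy (low modes after Grimme, 1 atm) above the separated molecules at ωB97M-V/def2-TZVP//B3LYP-D3(BJ)/def2-SVP in the gas phase. Changing the standard state leaves us with a barrier of 37.8 kcal/mol in free energy (low modes after Grimme, 1 M) above the separated molecules at ωB97M-V/def2-TZVP//B3LYP-D3(BJ)/def2-SVP in the gas phase.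

Then the levels: on the geometries optimised at B3LYP-D3(BJ)/def2-SVP, the saddle point's and those of the minima on both sides, the barrier in electronic energy above the separated molecules in the gas phase comes to 15.8 kcal/mol at B3LYP-D3(BJ)/def2-SVP, 17.0 kcal/mol at B3LYP-D3(BJ)/6-31G(d), 23.4 kcal/mol at M06-2X/def2-TZVP and 23.8 kcal/mol at ωB97M-V/def2-TZVP. Finally the media: going from the gas phase to the SMD (solvation model based on density) continuum model of toluene at B3LYP-D3(BJ)/def2-SVP, in electronic energy, moves the barrier, counted from the separated molecules, by 0.9 kcal/mol, which counts as about the same, and going from the gas phase to the SMD (solvation model based on density) continuum model of acetonitrile at B3LYP-D3(BJ)/def2-SVP, in electronic energy, moves the barrier, counted from the separated molecules, by 0.6 kcal/mol, which counts as about the same.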